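`C[C:7]1([C:2](N)=[CH2:1])C[N:8]1[CH3:9]`

I start with the bonds. C1-H9 forms. C9-H9 breaks. C7-N8 breaks. That is the whole list of bonds made and lost, and I keep it in front of me.

Now the structures. The reactant is `C[C:7]1([C:2](N)=[CH2:1])C[N:8]1[CH3:9]`. C7 and N8 are two members of a three-membered ring, the third being an unlabelled methylene carbon. C7 also carries a methyl group and C2. C2 bears an amino group and is doubly bonded to the terminal methylene C1. N8 carries the methyl carbon C9, and H9 is one of the hydrogens on C9.

The product is `C/[C:7](C[N:8]=[CH2:9])=[C:2](/N)[CH3:1]`. The small ring is gone. The former H9 now sits on C1, which has become a methyl carbon. I read the rest off the drawing. C1-C2 drops to a single bond. C2-C7 rises to a double bond. C9-N8 rises to a double bond. I trace the loop through the reacting atoms: C1, C2, C7, N8, C9, H9, and back to C1. At the transition state the reacting atoms form a ring of six atoms.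

My questions. Where on the path does the transition state lie? Do the bonds change in one go or in separate stages? How high is the climb?

Two conventions, then I walk. On wording, by bond order is meant the Wiberg bond order in the IAO basis. On energies, energies are given in electronic energy at B3LYP-D3(BJ)/def2-SVP in the gas phase, unless something else is named, and a barrier is counted from the minimum at the reactant end of the path.

I begin at the reactant end and look at three things: the gap from H9 to C1, the grip of C9 on H9, and the ring bond from C7 to N8. In the calculation, at 2% of the stretch of the path in which the bonds change the electronic energy at B3LYP-D3(BJ)/def2-SVP in the gas phase is 12.8 kcal/mol above the minimum at the reactant end of the path, with C1-H9 at 2.11 Å (bond order 0.03), C9-H9 at 1.10 Å (0.92), C7-N8 at 1.60 Å (0.85).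

Next I want the location of the top. The computed path says that the transition state lies at 55% of the stretch of the path in which the bonds change. As a verdict on its character, judged by how far the bond changes have come, the transition state is central.

Then the midpoints of the three bonds, one at a time. For the new bond to hydrogen, C1-H9 reaches half of its change at 57% of the stretch of the path in which the bonds change. For the old one, C9-H9 reaches half of its change at 55% of that stretch. For the ring bond, C7-N8 reaches half of its change at 51% of that stretch. As for staging, along the path the bonds change in one stage.

I move past the top and look at the same three contacts again, asking where H9 now belongs and what remains of the ring. Here at 74% of the stretch of the path in which the bonds change the electronic energy at B3LYP-D3(BJ)/def2-SVP in the gas phase is 30.6 kcal/mol above the minimum at the reactant end of the path, with C1-H9 at 1.14 Å (bond order 0.82), C9-H9 at 1.84 Å (0.10), C7-N8 at 2.04 Å (0.16).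

One question remains, the height. The path's own summit corresponds to a barrier in electronic energy above the minimum at the reactant end of the path at B3LYP-D3(BJ)/def2-SVP in the gas phase that comes to 42.9 kcal/mol. Single-point energies on the same geometries yield a barrier in electronic energy above the minimum at the reactant end of the path at ωB97M-V/def2-TZVP//B3LYP-D3(BJ)/def2-SVP in the gas phase that comes to 49.6 kcal/mol.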